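Read the groups off the drawn step, `N#CC[C:9](/[CH:7]=[CH:2]/CCC[CH:4]=[CH2:5])=[CH2:1]>>N#CC[C:9]1=[CH:7][C@@H:2]2CCC[C@H:4]2[CH2:5][CH2:1]1`. C1 and C5 are methylene ends. C2 and C4 each carry one end of a chain of three methylene groups, and that chain links them within the one molecule. C7, between C2 and C9, carries a hydrogen. C9, next to C1, carries a methylene group that bears the cyano group.

Which bonds change? C2-C4 and C1-C5 are new bonds, so two bonds form. C4-C5 drops to a single bond. C2-C7 drops to a single bond, and so does C9-C1, while C7-C9 rises to a double bond. The product as drawn holds a five-membered ring fused to a six-membered ring. As drawn, from left to right, this step is an intramolecular Diels-Alder reaction.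

Where does the geometry of this step come from? The saddle point and the minima on both sides of it were optimised at B3LYP-D3(BJ)/def2-SVP, and every other level named here is a single point on those geometries. At that saddle point the ring fusion is trans.

How high is the saddle point above the reactant, and how far does that number differ from level to level? Unless something else is named, an energy here is an electronic energy at B3LYP-D3(BJ)/def2-SVP in the gas phase and a barrier is counted from the reactant at its lowest located minimum.

A change of basis set alone comes first. In electronic energy in the gas phase, the change from B3LYP-D3(BJ)/def2-SVP to B3LYP-D3(BJ)/6-31G(d)//B3LYP-D3(BJ)/def2-SVP moves the barrier, counted from the reactant at its lowest located minimum, by 0.4 kcal/mol: the two values count as about the same. A second change of basis set comes next. In electronic energy in the gas phase, the change from B3LYP-D3(BJ)/def2-SVP to B3LYP-D3(BJ)/def2-TZVP//B3LYP-D3(BJ)/def2-SVP raises the barrier, counted from the reactant at its lowest located minimum, by 2.4 kcal/mol.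

Then functional and basis set are exchanged at once. In electronic energy in the gas phase, the change from B3LYP-D3(BJ)/def2-SVP to M06-2X/6-311+G(d,p)//B3LYP-D3(BJ)/def2-SVP raises the barrier, counted from the reactant at its lowest located minimum, by 3.6 kcal/mol. The same functional now goes with a further basis set. In electronic energy in the gas phase, the change from B3LYP-D3(BJ)/def2-SVP to M06-2X/def2-TZVP//B3LYP-D3(BJ)/def2-SVP raises the barrier, counted from the reactant at its lowest located minimum, by 4.6 kcal/mol.

One exchange remains, of the functional alone. In electronic energy in the gas phase, the change from B3LYP-D3(BJ)/def2-SVP to PBE0-D3(BJ)/def2-SVP//B3LYP-D3(BJ)/def2-SVP lowers the barrier, counted from the reactant at its lowest located minimum, by 2.5 kcal/mol.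

And the barriers themselves, in the same order of levels? In the calculation, the barrier in electronic energy above the reactant at its lowest located minimum in the gas phase, always with the saddle point and the minima on both sides as optimised at B3LYP-D3(BJ)/def2-SVP, comes to 22.9 kcal/mol at B3LYP-D3(BJ)/def2-SVP, 22.5 kcal/mol at B3LYP-D3(BJ)/6-31G(d), 25.3 kcal/mol at B3LYP-D3(BJ)/def2-TZVP, 26.5 kcal/mol at M06-2X/6-311+G(d,p), 27.5 kcal/mol at M06-2X/def2-TZVP and 20.4 kcal/mol at PBE0-D3(BJ)/def2-SVP.

What separates the two minima in energy, from reactant to product? The same order of levels serves here. The geometry's own level yields a reaction energy of -33.2 kcal/mol between the reactant and the product, each at its lowest located minimum, in electronic energy at B3LYP-D3(BJ)/def2-SVP in the gas phase. The two changes of basis set give a reaction energy of -33.3 kcal/mol between the reactant and the product, each at its lowest located minimum, in electronic energy at B3LYP-D3(BJ)/6-31G(d)//B3LYP-D3(BJ)/def2-SVP in the gas phase and a reaction energy of -27.6 kcal/mol between the reactant and the product, each at its lowest located minimum, in electronic energy at B3LYP-D3(BJ)/def2-TZVP//B3LYP-D3(BJ)/def2-SVP in the gas phase. The pair with the second functional comes to a reaction energy of -34.7 kcal/mol between the reactant and the product, each at its lowest located minimum, in electronic energy at M06-2X/6-311+G(d,p)//B3LYP-D3(BJ)/def2-SVP in the gas phase and a reaction energy of -33.6 kcal/mol between the reactant and the product, each at its lowest located minimum, in electronic energy at M06-2X/def2-TZVP//B3LYP-D3(BJ)/def2-SVP in the gas phase. The remaining level stands at a reaction energy of -44.3 kcal/mol between the reactant and the product, each at its lowest located minimum, in electronic energy at PBE0-D3(BJ)/def2-SVP//B3LYP-D3(BJ)/def2-SVP in the gas phase.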